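`[H]/N=[C:7](/[N:1]=[C:3]=N)[O:8]C`

A: Two bonds carry this step. O8-C3 forms and C7-O8 breaks, and the methoxy oxygen O8 goes from one carbon to the other. The whole reaction is `[H]/N=[C:7](/[N:1]=[C:3]=N)[O:8]C>>[H]/N=[C:3](\[N:1]=[C:7]=N)[O:8]C`.

B: Let me read the connectivity. In `[H]/N=[C:7](/[N:1]=[C:3]=N)[O:8]C` the carbon C7 holds O8, an imine nitrogen with its hydrogen, and N1. Then N1 is doubly bonded to C3, and C3 carries a terminal nitrogen by another double bond. Is that right?

A: Yes. In `[H]/N=[C:3](\[N:1]=[C:7]=N)[O:8]C` the roles of the two carbons are swapped. C3 now holds O8 and the imine nitrogen, and C7 sits in the cumulated unit. N1 stays between C7 and C3 throughout.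

B: And the drawn bond orders around N1?

A: N1-C3 drops to a single bond. C7-N1 rises to a double bond.

B: So O8 travels across N1. Which atoms make up the ring at the saddle point?

A: The reacting atoms C7, N1, C3 and O8 form a ring of four atoms there. The saddle point and the minima on both sides were optimised at B3LYP-D3(BJ)/def2-SVP in the gas phase. The other levels are single points on those geometries.

B: Then my questions are plain ones. How high is the barrier at the geometry's own level? What do the other two levels give for it? Does the reaction energy move with the level?

A: A word on convention: energies are given in electronic energy at B3LYP-D3(BJ)/def2-SVP in the gas phase, unless something else is named, and a barrier is counted from the minimum at the reactant end of the path. For the methoxy shift the calculation gives a 38.5 kcal/mol barrier in electronic energy above the minimum at the reactant end of the path at B3LYP-D3(BJ)/def2-SVP in the gas phase.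

B: And the next level?

A: There the calculation gives a 39.6 kcal/mol barrier in electronic energy above the minimum at the reactant end of the path at M06-2X/def2-TZVP//B3LYP-D3(BJ)/def2-SVP in the gas phase. The third level yields a 36.9 kcal/mol barrier in electronic energy above the minimum at the reactant end of the path at ωB97M-V/def2-TZVP//B3LYP-D3(BJ)/def2-SVP in the gas phase.

B: Now the reaction energies, in the same order.

A: The calculation gives a -5.0 kcal/mol reaction energy in electronic energy between the minima at the two ends of the path at B3LYP-D3(BJ)/def2-SVP in the gas phase. Next comes a -5.0 kcal/mol reaction energy in electronic energy between the minima at the two ends of the path at M06-2X/def2-TZVP//B3LYP-D3(BJ)/def2-SVP in the gas phase. The third value is a -4.9 kcal/mol reaction energy in electronic energy between the minima at the two ends of the path at ωB97M-V/def2-TZVP//B3LYP-D3(BJ)/def2-SVP in the gas phase.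

B: Back to the barrier. Which way does each level shift it?

A: By the calculation, set against B3LYP-D3(BJ)/def2-SVP, M06-2X/def2-TZVP//B3LYP-D3(BJ)/def2-SVP raises the barrier, counted from the minimum at the reactant end of the path, by 1.1 kcal/mol, both in electronic energy in the gas phase.

B: And the other one?

A: Set against B3LYP-D3(BJ)/def2-SVP, ωB97M-V/def2-TZVP//B3LYP-D3(BJ)/def2-SVP lowers the barrier, counted from the minimum at the reactant end of the path, by 1.5 kcal/mol, both in electronic energy in the gas phase.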